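`C[B:5](c1ccc(Cl)cc1)[CH2:8][C:6]#[N:7]`

The bonds to watch are B5-N7, which has to be made, and B5-C8, which has to be broken, in `C[B:5](c1ccc(Cl)cc1)[CH2:8][C:6]#[N:7]>>C[B:5](c1ccc(Cl)cc1)[N:7]=[C:6]=[CH2:8]`. The step drawn here, read from left to right, is a 1,3 shift of boron from carbon to nitrogen in alpha-boryl nitriles.

One molecule goes in and one comes out. On the left, B5 carries a methyl group, a chlorophenyl ring and the methylene carbon C8, and C8 is joined to C6 of the cyano group, with N7 at its tip. On the right, B5 still carries the methyl group and the ring, but its third bond goes to N7. C8-C6 rises to a double bond. C6-N7, a triple bond on the left, is drawn as a double bond on the right. The methylene carbon becomes the open end of a chain of two double bonds.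

What does this shift cost, how much energy separates its two ends, and how much does each answer depend on the level of theory? The saddle point and the minima on both sides were optimised at B3LYP-D3(BJ)/def2-SVP, and every other level here is a single point on those geometries. The level is B3LYP-D3(BJ)/def2-SVP in the gas phase, the energies are given in electronic energy and a barrier is counted from the reactant at its lowest located minimum, unless something else is named.

The boron shift costs a 27.7 kcal/mol barrier above the reactant at its lowest located minimum, in electronic energy at B3LYP-D3(BJ)/def2-SVP in the gas phase. The first single point returns a 28.7 kcal/mol barrier above the reactant at its lowest located minimum, in electronic energy at B3LYP/def2-SVP//B3LYP-D3(BJ)/def2-SVP in the gas phase. A change of basis set gives a 27.9 kcal/mol barrier above the reactant at its lowest located minimum, in electronic energy at B3LYP-D3(BJ)/6-31G(d)//B3LYP-D3(BJ)/def2-SVP in the gas phase. Next come the other methods, and the one on the basis set of the geometry yields a 24.1 kcal/mol barrier above the reactant at its lowest located minimum, in electronic energy at PBE0-D3(BJ)/def2-SVP//B3LYP-D3(BJ)/def2-SVP in the gas phase. Two further levels bring their own basis sets, and the first of them gives a 26.0 kcal/mol barrier above the reactant at its lowest located minimum, in electronic energy at M06-2X/6-311+G(d,p)//B3LYP-D3(BJ)/def2-SVP in the gas phase. The second comes to a 28.6 kcal/mol barrier above the reactant at its lowest located minimum, in electronic energy at ωB97X-D/def2-TZVP//B3LYP-D3(BJ)/def2-SVP in the gas phase.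

Now the two ends of the step. The shift as drawn carries a reaction energy of -7.5 kcal/mol between the reactant and the product, each at its lowest located minimum, in electronic energy at B3LYP-D3(BJ)/def2-SVP in the gas phase. The first single point returns a reaction energy of -8.9 kcal/mol between the reactant and the product, each at its lowest located minimum, in electronic energy at B3LYP/def2-SVP//B3LYP-D3(BJ)/def2-SVP in the gas phase. The change of basis set gives a reaction energy of -3.8 kcal/mol between the reactant and the product, each at its lowest located minimum, in electronic energy at B3LYP-D3(BJ)/6-31G(d)//B3LYP-D3(BJ)/def2-SVP in the gas phase. The next method yields a reaction energy of -6.9 kcal/mol between the reactant and the product, each at its lowest located minimum, in electronic energy at PBE0-D3(BJ)/def2-SVP//B3LYP-D3(BJ)/def2-SVP in the gas phase. The two levels with their own basis sets give a reaction energy of -1.3 kcal/mol between the reactant and the product, each at its lowest located minimum, in electronic energy at M06-2X/6-311+G(d,p)//B3LYP-D3(BJ)/def2-SVP in the gas phase, and then a reaction energy of -1.5 kcal/mol between the reactant and the product, each at its lowest located minimum, in electronic energy at ωB97X-D/def2-TZVP//B3LYP-D3(BJ)/def2-SVP in the gas phase.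

How does each barrier stand against the one at the level of the geometry? For the change of basis set, going from B3LYP-D3(BJ)/def2-SVP to B3LYP-D3(BJ)/6-31G(d)//B3LYP-D3(BJ)/def2-SVP, in electronic energy in the gas phase, moves the barrier, counted from the reactant at its lowest located minimum, by 0.2 kcal/mol: the two values count as about the same. On the basis set of the geometry, going from B3LYP-D3(BJ)/def2-SVP to PBE0-D3(BJ)/def2-SVP//B3LYP-D3(BJ)/def2-SVP, in electronic energy in the gas phase, lowers the barrier, counted from the reactant at its lowest located minimum, by 3.6 kcal/mol. For the first of the two levels with their own basis sets, going from B3LYP-D3(BJ)/def2-SVP to M06-2X/6-311+G(d,p)//B3LYP-D3(BJ)/def2-SVP, in electronic energy in the gas phase, lowers the barrier, counted from the reactant at its lowest located minimum, by 1.7 kcal/mol. For the second, going from B3LYP-D3(BJ)/def2-SVP to ωB97X-D/def2-TZVP//B3LYP-D3(BJ)/def2-SVP, in electronic energy in the gas phase, moves the barrier, counted from the reactant at its lowest located minimum, by 0.9 kcal/mol: the two values count as about the same.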